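You asked: how high is the barrier for `N#Cc1cccc([C:1]#[N+:9][O-:2])c1.FC(F)(F)[C:8]#[CH:5]>>N#Cc1cccc(-[c:1]2[n:9][o:2][cH:5][c:8]2C(F)(F)F)c1`, and what does its transition state look like?

The forecaster's first thought on seeing the structures was that both partners should be electron-poor, the aryl ring through its cyano group and the alkyne through its trifluoromethyl group. The step drawn here, read from left to right, is a 1,3-dipolar cycloaddition of a nitrile oxide to an alkyne. To keep the atoms straight, partner A is `N#Cc1cccc([C:1]#[N+:9][O-:2])c1`, which bears C1, O2 and N9, and partner B is `[CH:5]#[C:8]C(F)(F)F`, which bears C5 and C8.

Let us read the drawing atom by atom. In partner A, C1 stands on a benzene ring that also carries a cyano group, and C1 is joined by a triple bond to N9, which carries O2. N9 has a formal plus charge and O2 a formal minus charge. In partner B, C8 carries the trifluoromethyl group and is joined by a triple bond to C5, the terminal carbon with its hydrogen. Two new bonds form, C1-C8 and O2-C5, so a ring closes. In the product, C1, N9, O2, C5 and C8 make up a five-membered ring.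

Now back to the forecaster. Two electron-poor partners should pair less well than a matched combination, and the barrier should be somewhat higher than with plain partners. The forecaster reasoned that the terminal alkyne would offer no obstruction. It also expected a strong driving force from forming the ring. From these pulls the forecaster inferred a single figure for the barrier above the complex of the two partners. It mistook C1 for the more nucleophilic end of its partner, which in a nitrile oxide is the oxygen, and it expected C8 to be the more electrophilic alkyne carbon, though that is probably the terminal C5. The forecaster expected C1-C8 to be the more advanced bond at the transition state, and it expected O2-C5 to trail at a noticeably longer distance. The forecaster expected an early transition state, since it thought the reaction strongly exothermic and the forming bonds still long at the saddle point.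

A good place to begin with the calculation is the geometry. The optimised structure has C1-C8 at 2.31 Å at the transition state. The forecast of 2.20 Å for C1-C8 turned out 0.11 Å too short, which counts as a hit. The carbon-oxygen contact comes next, with O2-C5 at 2.20 Å. The forecast of 2.40 Å for O2-C5 turned out 0.20 Å too long. For comparison, the finished ring has C1-C8 at 1.44 Å at the product end of the path and O2-C5 at 1.33 Å.

Distances are one measure, and bond orders are another. Here charges are IAO charges and bond orders are Wiberg bond orders in the IAO basis, at B3LYP-D3(BJ)/def2-SVP. The two new contacts show a bond order of 0.24 for C1-C8 at the transition state and a bond order of 0.24 for O2-C5. Among the bonds already present, the same structure has a bond order of 1.43 for N9-O2, a bond order of 2.11 for C1-N9 and a bond order of 2.58 for C8-C5. The path runs in one stage, and C1-C8 and O2-C5 are about equally far along at the transition state.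

How far along is the step at this point? On average the two forming bonds stand at 20% of their change in bond order at the transition state. The blind forecast that the transition state would be early holds: the transition state is early.

That brings us to the energies, and energies are given in electronic energy at ωB97M-V/def2-TZVP//B3LYP-D3(BJ)/def2-SVP in the gas phase and a barrier is counted from the complex of the two partners, unless something else is named. Bending the two partners into their transition-state shapes has a price: the electronic distortion energy of partner B at B3LYP-D3(BJ)/def2-SVP in the gas phase, 7.9 kcal/mol, is smaller than that of partner A, 16.0 kcal/mol. Against that price stands an electronic interaction energy of -16.8 kcal/mol between the two distorted partners at the transition state at B3LYP-D3(BJ)/def2-SVP in the gas phase. The 16.0 kcal/mol of electronic energy to distort partner A, the 7.9 kcal/mol of electronic energy to distort partner B and the electronic interaction energy of -16.8 kcal/mol between them add up to the barrier of 7.1 kcal/mol in electronic energy above the separated molecules at B3LYP-D3(BJ)/def2-SVP in the gas phase. Over the whole step, the calculation arrives at a reaction energy that comes to -83.9 kcal/mol between the minima at the two ends of the path, in electronic energy at ωB97M-V/def2-TZVP//B3LYP-D3(BJ)/def2-SVP in the gas phase.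

Your main question remains: how high is the climb from the complex itself? The answer from the calculation is a 17.2 kcal/mol barrier above the complex of the two partners, in electronic energy at ωB97M-V/def2-TZVP//B3LYP-D3(BJ)/def2-SVP in the gas phase. The blind forecast of 14.0 kcal/mol for the barrier in electronic energy above the complex of the two partners at ωB97M-V/def2-TZVP//B3LYP-D3(BJ)/def2-SVP in the gas phase turned out 3.2 kcal/mol too low.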